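In `N/[N:2]=[CH:4]\N.C[C:5](=O)[OH:3]>>C[C:5](=O)[N:2](N)[CH:4](N)[OH:3]`, an amino group sits on each end of the double bond between C4 and N2, and C4 also carries one hydrogen, while in acetic acid the carbon C5 carries a methyl group, a doubly bonded oxygen and the hydroxyl oxygen O3. In this step, as in every member of its class, a carbon-nitrogen bond forms, a carbon-oxygen bond forms, a carbon-oxygen bond breaks and a carbon-nitrogen double bond becomes a single bond; the members are steps that start from two molecules, all from a public data set and recomputed here. For the class it counts which bonds change and which of them share an atom, nothing else in the molecules; no member has more than 10 non-hydrogen atoms. The reacting atoms come two from each molecule: C4 and N2 from the molecule with the double bond, C5 and O3 from acetic acid. N2 has the amino group as its one other neighbour, through a nitrogen-nitrogen single bond. C5 is a carbonyl carbon, and O3 is the oxygen of the acid's hydroxyl group. N2-C5 forms, linking the nitrogen of one molecule to the carbonyl carbon of the other. C4-O3 forms, linking the carbon of the double bond to the hydroxyl oxygen. C5-O3 breaks, and the acid's carbon-oxygen single bond is lost. C4-N2 drops to a single bond. At the saddle point the reacting atoms N2, C4, O3 and C5 form a ring of four atoms. The product `C[C:5](=O)[N:2](N)[CH:4](N)[OH:3]` is a single molecule with two new bonds: N2 now bears an acetyl group, an amino group and C4, and C4 now bears a hydroxyl group, an amino group, one hydrogen and N2. In this class two molecules meet at the saddle point; level, geometries and harmonic frequencies: B3LYP-D3(BJ)/def2-SVP; ideal gases, 298.15 K, 1 atm each; barriers count from the separated molecules. From electronic to Gibbs free energy a barrier adds three changes: zero-point energy, thermal enthalpy, and entropy times minus the temperature. In free energy the barrier of this step reads 44.9 kcal/mol, in electronic energy 30.4 kcal/mol: they differ by the correction, +14.5 kcal/mol. Taken alone the entropy term amounts to +14.4 kcal/mol; joining two freely moving molecules into one unit at the saddle point trades translation and rotation for vibration. Counted over 65 of the class's steps, the correction has a median of +12.3 kcal/mol; the middle four fifths reach from +10.7 kcal/mol to +14.0 kcal/mol; the step told here lies over that range. For a further step of the class: its electronic barrier plus 12.3 kcal/mol, margin 1.7 kcal/mol: enough in at least four of five counted steps. The rule's answer for this step is 42.7 kcal/mol, the calculated barrier 44.9 kcal/mol; they part by 2.2 kcal/mol: outside the margin.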